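`c1cc([C@H:2]2[CH:3]=[CH:6][CH2:5][N:7]=[N:1]2)co1>>c1cc(/[CH:2]=[CH:3]/[CH:6]=[CH2:5])co1.[N:1]#[N:7]`

`c1coc([C@H:2]2[CH:3]=[CH:6][CH2:5][N:7]=[N:1]2)n1>>c1coc(/[CH:2]=[CH:3]/[CH:6]=[CH2:5])n1.[N:1]#[N:7]`

Taken from left to right as drawn, the one reaction is a retro-Diels-Alder loss of dinitrogen from a 3,6-dihydropyridazine to a diene and so is the other.

The single change between the two structures is the ring on C2: a 3-furyl group in the 3-furyl member, an oxazol-2-yl group in the oxazol-2-yl member. On the left-hand side of each reaction stands one molecule, a six-membered ring of C2, C3, C6, C5, N7 and N1 that carries this group. On the right-hand side stand two molecules: an open-chain diene with the chain C2, C3, C6, C5, and dinitrogen made of N1 and N7. In both reactions C2-N1 breaks and C5-N7 breaks. C2-C3 rises to a double bond, and so does C6-C5. C3-C6 drops to a single bond. N7-N1 rises to a triple bond. The changed group sits on C2 on both sides, directly on an atom whose bonds change; on the right-hand side C2 is an end carbon of the diene. The 3-furyl group is joined to C2 through a ring carbon whose two ring neighbours are both carbon. The oxazol-2-yl group is joined to C2 through the ring carbon that lies between its ring oxygen and its ring nitrogen.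

Either member's reaction energy is a difference between the separate, relaxed molecules of the two sides: right-hand side less left-hand side; the level B3LYP-D3(BJ)/def2-SVP and electronic energy are common to the four reaction energies; the four numbers rest on the structures optimised in the gas phase; lower means more negative or less positive, and a lower member is named only where the two differ by more than 1.0 kcal/mol.

The 3-furyl member has a reaction energy of -39.1 kcal/mol in the gas phase, the oxazol-2-yl member one of -39.8 kcal/mol; with a difference of 0.7 kcal/mol no lower member is named.

In a conductor-like polarizable continuum model of acetonitrile the 3-furyl member shows a reaction energy of -36.7 kcal/mol, the oxazol-2-yl member one of -37.9 kcal/mol; the two differ by 1.2 kcal/mol, with the oxazol-2-yl member the lower.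

The difference, the oxazol-2-yl member's reaction energy less the 3-furyl member's, is what a formal exchange would cost or give: the oxazol-2-yl member's reaction forwards together with the 3-furyl member's backwards.

The shifts from the gas phase to the conductor-like model of acetonitrile are +2.4 kcal/mol (the 3-furyl member) and +1.9 kcal/mol (the oxazol-2-yl member); that takes the difference from -0.7 kcal/mol to -1.2 kcal/mol: a change of 0.5 kcal/mol.

For 315 pairs from 253 reactions of the class, one reaction energy shifts by 3.2 kcal/mol and a pair's difference by 0.4 kcal/mol (median sizes); in eight pairs out of ten the difference changes by 0.8 kcal/mol at most; 240 pairs can be ranked in the gas phase, and in the conductor-like model of acetonitrile the ranking is unchanged in 221, reversed in 1 and lost, as too close, in 18; this pair was itself counted.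

On a further pair from this class, take the difference in the conductor-like model of acetonitrile to be its value in the gas phase: within 0.8 kcal/mol of that value eight times out of ten; in 221 of the 240 ranked pairs the lower member stays the same; the 0.4 kcal/mol of a difference compares with 3.2 kcal/mol for a reaction energy on its own: at least double; the accuracy of the continuum model is not what these counts test.

This pair's own difference changes by 0.5 kcal/mol between the two settings, within the rule's 0.8 kcal/mol; in the gas phase no lower member can be named, while in the conductor-like model of acetonitrile the oxazol-2-yl member lies lower.

How often such an estimate holds was counted on some computed cases of the class; for further cases it may hold less often.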